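`CS[C:6]1=[CH:5][C@H:7]2[CH:2]=[CH:11][C@:10]1(C)[O:1][C:3]2=O>>CS[c:6]1[c:10](C)[cH:11][cH:2][cH:7][cH:5]1.O=[C:3]=[O:1]`

`C[C@:10]12[CH:11]=[CH:2][C@H:7]([C:3](=O)[O:1]1)[CH:5]=[C:6]2CO>>C[c:10]1[cH:11][cH:2][cH:7][cH:5][c:6]1CO.O=[C:3]=[O:1]`

As drawn, from left to right, either reaction is a retro-Diels-Alder loss of carbon dioxide from the bicyclic adduct of a 2-pyrone and an alkyne.

One swap separates the two: C6 carries a methylthio group in the methylthio member and a hydroxymethyl group in the hydroxymethyl member, attached through sulfur and through a methylene carbon respectively. Everything else in the two reactants is the same. Each is a bicycle: a six-membered carbon ring with two carbon-carbon double bonds, spanned by a lactone bridge. The bridgeheads are C7, with its hydrogen, and C10, with a methyl group. The bridge runs from C7 through the carbonyl carbon C3 and the ring oxygen O1 to C10. The ring double bonds are C5-C6 and C2-C11. Two bonds break in both reactions, C7-C3 and C10-O1, and no bond forms between atoms that start apart. C6 is in neither breaking bond: it stands next to C10, an end of C10-O1, and two bonds away from C7 by way of C5. O1-C3 rises to a double bond, and C3 leaves with both its oxygens as carbon dioxide. The six ring carbons remain as a benzene ring, with the methyl group on C10 and the varied group on the neighbouring C6.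

Either member's barrier starts from the reactant at its lowest located minimum; no structure is optimised anew for either level: the geometries are those of B3LYP-D3(BJ)/def2-SVP; two barriers that lie 1.0 kcal/mol or less apart count as too close to call; every barrier below is an electronic energy in the gas phase.

At B3LYP-D3(BJ)/def2-SVP, the methylthio member has a barrier of 14.0 kcal/mol and the hydroxymethyl member one of 11.9 kcal/mol; the gap is 2.1 kcal/mol, and the lower barrier is the hydroxymethyl member's.

At B3LYP-D3(BJ)/def2-TZVP one finds a barrier of 12.2 kcal/mol for the methylthio member and of 10.3 kcal/mol for the hydroxymethyl member; between the two lies a gap of 1.9 kcal/mol, the hydroxymethyl member being the lower.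

The barriers move by -1.8 kcal/mol for the methylthio member and by -1.6 kcal/mol for the hydroxymethyl member between B3LYP-D3(BJ)/def2-SVP and B3LYP-D3(BJ)/def2-TZVP; with its sign, as the hydroxymethyl member's barrier less the methylthio member's, the gap reads -2.1 kcal/mol and then -1.9 kcal/mol: a move of 0.2 kcal/mol.

Taking the counted pairs of the class together, 329 pairs of 247 reactions, the sizes of the moves have these medians: 1.6 kcal/mol for a barrier, 0.2 kcal/mol for a gap; for eight of ten gaps the move is 0.3 kcal/mol or less; of the 129 pairs with a called gap at B3LYP-D3(BJ)/def2-SVP the order is the same at B3LYP-D3(BJ)/def2-TZVP for 111, the other way round for none and too close to call for 18; the class's count takes in this pair too.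

When a further pair of the class is taken up, the gap at B3LYP-D3(BJ)/def2-SVP stands for the gap at B3LYP-D3(BJ)/def2-TZVP, give or take 0.3 kcal/mol in eight cases of ten; a barrier by itself moves by 1.6 kcal/mol in the median, at least twice as far as a gap (0.2 kcal/mol); these numbers are on the change of level alone, not on how true either level is.

The gap of this pair moves by 0.2 kcal/mol, which lies within the 0.3 kcal/mol that covers eight cases of ten; the order of the two holds, with the hydroxymethyl member the lower at B3LYP-D3(BJ)/def2-SVP as at B3LYP-D3(BJ)/def2-TZVP.

How often such an estimate holds was counted on some computed cases of the class; for further cases it may hold less often.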